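What barrier does the calculation give for the step `CC(C)(C)[C:5]1=[C:9](C)[CH2:1][CH:6]=[CH:10][CH2:3]1>>CC(C)(C)[c:5]1[c:9](C)[cH:1][cH:6][cH:10][cH:3]1.[H][H]`, and where does that barrier stand among the steps of its class?

As drawn, from left to right, this step is a loss of dihydrogen from a cyclohexa-1,4-diene to an arene.

The bond to be made is H3-H1, and the bonds to be broken are H3-C3 and C1-H1. The reactant `C[C:9]1=[C:5](C(C)(C)C)[CH2:3][CH:10]=[CH:6][CH2:1]1` is a six-membered ring that runs C1, C6, C10, C3, C5, C9 and back to C1. C1 and C3 are its two methylene carbons, separated on each side by two ring carbons: C1 bears H1 and a second hydrogen, and C3 bears H3 and a second hydrogen. The two double bonds of the drawing are C5-C9 and C6-C10. C5, bonded to C3, carries a tert-butyl group; C9, bonded to C1, carries a methyl group; C6 and C10 bear one hydrogen each. The product `C[c:9]1[cH:1][cH:6][cH:10][cH:3][c:5]1C(C)(C)C` is an arene: its ring bonds C3-C5, C3-C10, C9-C1 and C1-C6 gain double-bond character, and C1 and C3 now bear one hydrogen each. Beside it stands dihydrogen `[H][H]`, made of H3 and H1.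

Geometries from B3LYP-D3(BJ)/def2-SVP; on them electronic energies in the gas phase, barriers from the reactant at its lowest located minimum. At M06-2X/def2-TZVP this step's barrier is 47.6 kcal/mol, at ωB97M-V/def2-TZVP 46.7 kcal/mol: a move by -0.9 kcal/mol. That move has a median of -0.8 kcal/mol in its class (100 steps computed alike) and runs from -1.0 kcal/mol to -0.4 kcal/mol in eight of ten: this step lies inside that span. What carries over to a next step computed alike is the barrier at M06-2X/def2-TZVP plus the class's median, with an allowance of 0.4 kcal/mol, as an estimate of the barrier at ωB97M-V/def2-TZVP: eight of ten or more of the counted steps lay inside. This step's own barriers, 47.6 kcal/mol at M06-2X/def2-TZVP and 46.7 kcal/mol at ωB97M-V/def2-TZVP, differ by 0.9 kcal/mol; adding the median gives 46.8 kcal/mol and leaves 0.1 kcal/mol: within the allowance. This step is itself among the 100 steps counted.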